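What does swapping the methoxycarbonyl group for an ethoxycarbonyl group do to the barrier for losing sulfur dioxide from this ring?

Start with the drawing of the ethoxycarbonyl member: `CCOC(=O)[C:1]1=[C:7](C)[CH2:3][S@@:6](=O)[O:4][CH2:8]1>>CCOC(=O)[C:1]([C:7](C)=[CH2:3])=[CH2:8].O=[S:6]=[O:4]`. The ring holds six atoms: C1, C7, C3, S6, O4 and C8. The ester group sits on C1, next to C8, and a methyl group sits on C7, next to C3. The two bonds that break are C3-S6 and C8-O4. C3-C7, C1-C8 and O4-S6 each rise to a double bond, and C7-C1 drops to a single bond.

The methoxycarbonyl partner is `COC(=O)C1=C(C)C[S@](=O)OC1`. It carries a methyl group on the ester oxygen where the other member carries an ethyl group. That alkyl group stands on none of the reacting atoms and next to none of them.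

The forecaster reasoned that a group this remote should hardly touch the reaction. It argued that ethyl and methyl would donate to the ester oxygen almost alike. The forecaster expected the two barriers to be essentially identical. It guessed that the ethyl member would lie trivially lower through slightly greater dispersion stabilization.

The level is ωB97M-V/def2-TZVP//B3LYP-D3(BJ)/def2-SVP in the gas phase, the energies are given in electronic energy and a barrier is counted from the reactant at its lowest located minimum, unless something else is named. On the pair of barriers, the blind forecast that the two barriers would come out about the same does not hold: the barrier in electronic energy above the reactant at its lowest located minimum at ωB97M-V/def2-TZVP//B3LYP-D3(BJ)/def2-SVP in the gas phase for the methoxycarbonyl member, 24.1 kcal/mol, is lower than that for the ethoxycarbonyl member, 25.5 kcal/mol. The blind forecast of 0.2 kcal/mol for the gap between the two barriers in electronic energy above the reactant at its lowest located minimum at ωB97M-V/def2-TZVP//B3LYP-D3(BJ)/def2-SVP in the gas phase came out 1.2 kcal/mol too small. In the calculation, the barrier in electronic energy above the reactant at its lowest located minimum at ωB97M-V/def2-TZVP//B3LYP-D3(BJ)/def2-SVP in the gas phase of the ethoxycarbonyl member lies 1.4 kcal/mol above that of the methoxycarbonyl member.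

Now look inside each transition state, an exo one in which the reacting atoms form a ring of six atoms. To follow the two breaking bonds, note that bond orders are Wiberg bond orders in the IAO basis, at B3LYP-D3(BJ)/def2-SVP. C3-S6 and C8-O4 are about equally far along at the transition state of the ethoxycarbonyl member. Turning to the other member, at the transition state of the methoxycarbonyl member, C3-S6 and C8-O4 are about equally far along. The transition state is central in both members. Set side by side, the two members are about the same in the mean share of their change in bond order that the two breaking bonds have made, the share of its change in bond order that C3-S6 has made, the share of its change in bond order that C8-O4 has made and the synchronicity, all at the transition state.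

The step ends at the diene and sulfur dioxide, and there the reaction energy in electronic energy between the separate, relaxed molecules of the two sides at ωB97M-V/def2-TZVP//B3LYP-D3(BJ)/def2-SVP in the gas phase for the ethoxycarbonyl member, 12.1 kcal/mol, is higher than that for the methoxycarbonyl member, 10.6 kcal/mol.

Beside these stands a second pair of barriers, from the method of the geometries, where the barrier in electronic energy above the reactant at its lowest located minimum at B3LYP-D3(BJ)/def2-SVP in the gas phase for the methoxycarbonyl member, 18.9 kcal/mol, is lower than that for the ethoxycarbonyl member, 20.8 kcal/mol.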